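`CC(C)[C@@H:5]([CH2:9][CH:7]=[CH2:3])[CH:1]=[CH2:2]>>CC(C)/[CH:5]=[CH:1]/[CH2:2][CH2:3][CH:7]=[CH2:9]`

`FC(F)(F)[C@@H:5]([CH2:9][CH:7]=[CH2:3])[CH:1]=[CH2:2]>>FC(F)(F)/[CH:5]=[CH:1]/[CH2:2][CH2:3][CH:7]=[CH2:9]`

The pair shown is made of two reactions of a single class: from left to right as drawn, a Cope rearrangement each time.

One group separates the two structures: C5 bears an isopropyl group in the isopropyl member and a trifluoromethyl group in the trifluoromethyl member. The left-hand side of each reaction is an open-chain diene in which C5 is a stereocentre carrying that group, a hydrogen, C1 and C9. C1 is double-bonded to the terminal carbon C2, and C9 is a methylene linked through C7 to the terminal carbon C3, with a double bond between C7 and C3. The right-hand side is again an open-chain diene, a six-carbon chain running C5, C1, C2, C3, C7, C9 with the group as its substituent at the C5 end; the double bond at C5 is drawn trans, and C5 is no longer a stereocentre. For both members the bond changes are the same. C3-C2 forms and C9-C5 breaks. C5-C1 rises to a double bond, C7-C9 rises to a double bond, C3-C7 drops to a single bond, and C1-C2 drops to a single bond. On both sides the changed group is bonded directly to C5, an atom whose bonds change: C5 is an end of the bond that breaks on the left-hand side and of a new double bond on the right-hand side.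

Neither kind of energy has structures of its own: structures and harmonic frequencies are those of B3LYP-D3(BJ)/def2-SVP; a difference of 1.0 kcal/mol or less is too close to call; above that, the lower reaction energy is the more negative or less positive one; right-hand side less left-hand side, taken between the reactant and the product, each at its lowest located minimum: that is either member's reaction energy; neither the level nor the medium changes: each number is a reaction energy at B3LYP-D3(BJ)/def2-SVP in the gas phase; zero-point correction means adding, for each molecule, the energy that its harmonic vibrations keep at absolute zero.

Taken in electronic energy, the reaction energy is -2.7 kcal/mol in the isopropyl member's case and 0.2 kcal/mol in the trifluoromethyl member's: a difference of 2.9 kcal/mol, and the isopropyl member lies lower.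

For the reaction energy in the zero-point-corrected energy the calculation returns -2.9 kcal/mol for the isopropyl member and 0.4 kcal/mol for the trifluoromethyl member, so that the isopropyl member lies 3.3 kcal/mol lower.

On paper, the trifluoromethyl member's reaction forwards and the isopropyl member's backwards add up to an exchange, whose energy is the trifluoromethyl member's reaction energy less the isopropyl member's.

From electronic energy to the zero-point-corrected energy, -0.2 kcal/mol is the shift of the isopropyl member's reaction energy and +0.2 kcal/mol that of the trifluoromethyl member's; that takes the difference from +2.9 kcal/mol to +3.3 kcal/mol: a change of 0.4 kcal/mol.

From 172 reactions of this class 218 pairs were formed and counted: signs aside, the median is 0.4 kcal/mol for a reaction energy's shift and 0.2 kcal/mol for a difference's change, and 0.4 kcal/mol bounds the change in eight pairs out of ten; 157 pairs can be ranked in electronic energy, and in the zero-point-corrected energy the ranking is unchanged in 149, reversed in none and lost, as too close, in 8; this pair was itself counted.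

If the pair is a new one of this class, no correction is applied: the difference in electronic energy is taken over in the zero-point-corrected energy, and eight times out of ten that misses by 0.4 kcal/mol or less; in 149 of the 157 ranked pairs the lower member stays the same; for a single reaction energy the median shift is 0.4 kcal/mol, two times the difference's 0.2 kcal/mol or more; the counts compare one setting with the other and give no verdict on the harmonic treatment.

This pair: a change of 0.4 kcal/mol in the difference, within the 0.4 kcal/mol that covers eight pairs in ten; in electronic energy as in the zero-point-corrected energy, the lower reaction energy belongs to the isopropyl member.

How often such an estimate holds was counted on some computed cases of the class; for further cases it may hold less often.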